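Let's start with the two bonds at stake in `Cc1cccc[n:5]1.C/C=C/[CH2:2][Cl:9]>>C/C=C/[CH2:2][n+:5]1ccccc1C.[Cl-:9]`: N5-C2 has to form, and C2-Cl9 has to break. Now take the left side, one molecule at a time. `Cc1cccc[n:5]1` is a six-membered ring with the nitrogen N5 in it and a methyl group on the ring carbon next to N5. And `C/C=C/[CH2:2][Cl:9]`? What is attached to its methylene carbon C2? You find Cl9 there, and a carbon of the chain's double bond as well. Now look at the right side. In `C/C=C/[CH2:2][n+:5]1ccccc1C`, C2 is bonded to N5, and N5 bears a positive formal charge. Cl9 stands alone as the anion `[Cl-]`. The methyl group stays on its ring carbon, and the double bond of the chain stays where it was drawn, so you can leave both aside and keep your attention on C2.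

The step drawn here, read from left to right, is a Menshutkin-type alkylation of an azine at nitrogen by an alkyl halide.

Two things are open for you: where the transition state lies and in what order the two bonds change. We need two conventions for everything that comes next. Energies are given in electronic energy at B3LYP-D3(BJ)/ma-def2-SVP (with p functions on hydrogen) in a conductor-like polarizable continuum model of acetonitrile, unless something else is named, and a barrier is counted from the complex of the two partners; the geometries were optimised in that medium too. By bond order is meant the Wiberg bond order in the IAO basis.

Now look at C2, the atom that both changing bonds share. 24% into the stretch of the path in which the bonds change, the electronic energy at B3LYP-D3(BJ)/ma-def2-SVP (with p functions on hydrogen) in a conductor-like polarizable continuum model of acetonitrile stands at 7.1 kcal/mol above the complex of the two partners; N5-C2 is 2.58 Å long (bond order 0.10), C2-Cl9 is 2.25 Å long (0.56).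

Where does the transition state lie? The transition state comes at 37% of the stretch of the path in which the bonds change. What does it cost you to reach it? The calculation finds an 8.1 kcal/mol barrier in electronic energy above the complex of the two partners at B3LYP-D3(BJ)/ma-def2-SVP (with p functions on hydrogen) in a conductor-like polarizable continuum model of acetonitrile. Right beside it stands a 17.7 kcal/mol barrier in electronic energy above the complex of the two partners at ωB97M-V/def2-TZVP//B3LYP-D3(BJ)/ma-def2-SVP (with p functions on hydrogen) in a conductor-like polarizable continuum model of acetonitrile.

How far have the bond changes come at that point? Judged by how far the bond changes have come at the transition state, 39% on average (under 40% early, over 60% late), the transition state is early; the per cent of the stretch says where it lies on the way, which is another measure. And which of the two bonds has come further there? C2-Cl9 is further along than N5-C2 at the transition state.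

Do the two bonds change together along the path, or one after the other? Along the path C2-Cl9 changes before N5-C2. Along the path the bonds change in one stage. Where does each of them reach its halfway mark? C2-Cl9 is half changed at 32% of the stretch of the path in which the bonds change, and N5-C2 is half changed at 64% of that stretch.

Go on along the path now, and keep your eye on N5 and Cl9. 77% into the stretch of the path in which the bonds change, the electronic energy at B3LYP-D3(BJ)/ma-def2-SVP (with p functions on hydrogen) in a conductor-like polarizable continuum model of acetonitrile stands at 0.5 kcal/mol below the complex of the two partners; N5-C2 is 1.94 Å long (bond order 0.61), C2-Cl9 is 2.91 Å long (0.07).

At 77% of that stretch the path is not yet at its end: the energy there lies 22.7 kcal/mol above the minimum at the product end of the path. The step comes with a reaction energy of -23.2 kcal/mol in electronic energy between the minima at the two ends of the path at B3LYP-D3(BJ)/ma-def2-SVP (with p functions on hydrogen) in a conductor-like polarizable continuum model of acetonitrile. On the same geometries the more reliable ωB97M-V/def2-TZVP gives this step a reaction energy of -16.2 kcal/mol.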